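Shared ground first. Both paths start from the same pair, `C[N:3]=[N+:8]=[N-:5]` and `N#CC[CH:4]=[CH2:7]`. In the azide, N3 carries the methyl group, N8 is the middle nitrogen and N5 is the terminal one. In the alkene, C4 carries the cyanomethyl group and C7 is the bare methylene end. Whichever way the two molecules meet, N3 and N5 each take one carbon, two bonds form, and the drawn product is a ring of five atoms: N3, N8, N5, C4 and C7. C7-C4 drops to a single bond and N3-N8 drops to a single bond on either route. The cyanomethyl group stays on C4 and the methyl group stays on N3 throughout.

The fork is which nitrogen gets which carbon. Here is the substituted carbon at terminal nitrogen path: `C[N:3]=[N+:8]=[N-:5].N#CC[CH:4]=[CH2:7]>>C[N:3]1[N:8]=[N:5][C@@H:4](CC#N)[CH2:7]1`. N3-C7 and N5-C4 form, and the product is `CN1C[C@H](CC#N)N=N1`. The substituted carbon at substituted nitrogen path swaps the carbons: `C[N:3]=[N+:8]=[N-:5].N#CC[CH:4]=[CH2:7]>>C[N:3]1[N:8]=[N:5][CH2:7][C@@H:4]1CC#N`. Here N3-C4 and N5-C7 form, and the product is `CN1N=NC[C@@H]1CC#N`.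

A note on conventions before going on: the bond orders are of Wiberg's kind, in the IAO basis and the charges are IAO charges, at B3LYP-D3(BJ)/def2-SVP. Open questions for me: how far have the new bonds come at each saddle point? How high is each barrier, and which path has the smaller one? What differs between the two saddle points?

Take the substituted carbon at terminal nitrogen path up to its transition state, where the reacting atoms form a ring of five atoms. There, N5-C4 at the transition state of the substituted carbon at terminal nitrogen path, 2.17 Å, is longer than N3-C7, 2.11 Å. Which new bond has come further in that structure? In the calculation, N3-C7 and N5-C4 are about equally far along at the transition state of the substituted carbon at terminal nitrogen path.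

Now the same walk along the substituted carbon at substituted nitrogen path, again with a ring of five reacting atoms at the transition state. Here N3-C4 at the transition state of the substituted carbon at substituted nitrogen path, 2.14 Å, and N5-C7, 2.11 Å, are about the same. As for how far each has come, N5-C7 and N3-C4 are about equally far along at the transition state of the substituted carbon at substituted nitrogen path. And where do these saddle points stand along their paths? The transition state is early in both paths.

Time for energies. Energies are given in electronic energy at ωB97M-V/def2-TZVP//B3LYP-D3(BJ)/def2-SVP in the gas phase and a barrier is counted from the separated molecules, unless something else is named. Setting the two saddle points side by side, going from the substituted carbon at terminal nitrogen path to the substituted carbon at substituted nitrogen path raises the barrier in electronic energy above the separated molecules at ωB97M-V/def2-TZVP//B3LYP-D3(BJ)/def2-SVP in the gas phase by 1.3 kcal/mol, from 16.9 kcal/mol to 18.2 kcal/mol. The verdict: the substituted carbon at terminal nitrogen path is favoured over the substituted carbon at substituted nitrogen path, of the paths computed.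

What separates the two transition states? Start with N5, the terminal nitrogen on both paths: the charge on N5 at the transition state of the substituted carbon at terminal nitrogen path, -0.18 e, and that at the transition state of the substituted carbon at substituted nitrogen path, -0.17 e, are about the same. Next, the two alkene carbons, one path at a time. The optimised structures show a charge of -0.15 e on C4 at the transition state of the substituted carbon at terminal nitrogen path and a charge of -0.26 e on C7. Beside these stand a charge of -0.09 e on C4 at the transition state of the substituted carbon at substituted nitrogen path and a charge of -0.30 e on C7.

And the products? The reaction energy in electronic energy between the separate, relaxed molecules of the two sides at ωB97M-V/def2-TZVP//B3LYP-D3(BJ)/def2-SVP in the gas phase on the substituted carbon at terminal nitrogen path, -32.2 kcal/mol, and that on the substituted carbon at substituted nitrogen path, -31.4 kcal/mol, are about the same.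

Two further barriers belong in these notes. The calculation also has a barrier of 11.1 kcal/mol in electronic energy above the separated molecules at B3LYP-D3(BJ)/def2-SVP in the gas phase on the substituted carbon at terminal nitrogen path. Beside it stands a barrier of 12.1 kcal/mol in electronic energy above the separated molecules at B3LYP-D3(BJ)/def2-SVP in the gas phase on the substituted carbon at substituted nitrogen path.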